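Student: How high is the barrier when a carboxyl carbon shifts from one end of an allyl unit to the other, and how does the saddle point look?

Let us begin with what a forecaster could see and what not. It was shown the reactant `N[C:1](C(=O)O)([C:5](=O)O)[CH:7]=[CH2:9]` and the product `N/[C:1](C(=O)O)=[CH:7]/[CH2:9][C:5](=O)O`, the list of bonds that change, and the level and medium of the calculation. It saw no number.

The drawings themselves say this. In the reactant C1 carries an amino group, two carboxylic acid groups and a vinyl group made of C7 and C9. C5 is the carbon of one of these acid groups. C5-C1 breaks. C9-C5 forms. C9-C7 drops to a single bond, and C1-C7 rises to a double bond. The four reacting atoms C1, C7, C9 and C5 make up a ring of four at the transition state.

Now the forecast. The forecaster reasoned that a thermal shift of a carbon group across three atoms would be intrinsically difficult. It pictured a weakly bound arrangement in which the migrating carbon would hover above the allyl unit. The forecaster thought that the amino group would stabilise the allyl fragment and, mistakenly, that the acid group would stabilise the migrating fragment: that fragment is itself one of the acid groups, and the other stays on C1 of the allyl fragment. Even with the help it assumed, the forecaster expected a demanding climb, since it judged the pair of fragments to be poorly delocalised at the top. The forecaster expected a product more stable than the reactant, and it reasoned that this should pull the transition state toward the reactant geometry. Against that, the forecaster argued that both partial bonds would be stretched to a like degree in a shift of this kind. The transition state should therefore be central, the forecaster concluded. The breaking bond was expected to be the shorter of the two partial bonds, with the forming bond a little beyond it.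

Next, what the calculation gives, geometry before energy. At the saddle point it finds 2.51 Å for C5-C1 and 2.24 Å for C9-C5 at the transition state. A word on terms: by bond order is meant the Wiberg bond order in the IAO basis, by charge the IAO charge, at B3LYP-D3(BJ)/def2-SVP on the data set's geometries. On how far each bond has changed: C5-C1 has made 81% of its change in bond order at the transition state, and C9-C5 has made 40% of its change in bond order. The allyl part shows a bond order of 1.51 for C9-C7 and a bond order of 1.31 for C1-C7. The calculation also puts C5 with a charge of 0.37 e and C9 with a charge of -0.26 e.

For the energies a convention is needed: energies are given in electronic energy at B3LYP-D3/TZVP in the gas phase, unless something else is named, and a barrier is counted from the reactant as the data set optimised it on its own. Bond orders and charges are ours, at B3LYP-D3(BJ)/def2-SVP on the geometries of the RGD1 data set; the energies are that set's own, at B3LYP-D3/TZVP; the set assigned the saddle point to this reaction with a trained classifier, and it reports no path followed from it at a DFT level. The data set lists this step in the opposite direction: the side told here as the reactant is the one that it lists as the product, and the barrier told here is counted from the data set's own energies of the saddle point and of that side.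

The calculation gives a 69.6 kcal/mol barrier in electronic energy at B3LYP-D3/TZVP in the gas phase (above the reactant as the data set optimised it on its own). Between the two sides it gives a reaction energy in electronic energy at B3LYP-D3/TZVP in the gas phase (between the molecules of the two sides, each as the data set optimised it on its own) that comes to -11.2 kcal/mol. For the way back it gives an 80.8 kcal/mol reverse barrier in electronic energy at B3LYP-D3/TZVP in the gas phase (above the product as the data set optimised it on its own).

Now the verdicts, item by item. On the barrier: the blind forecast of 45.0 kcal/mol for the barrier in electronic energy at B3LYP-D3/TZVP in the gas phase (above the reactant as the data set optimised it on its own) was 24.6 kcal/mol too low. On the breaking bond: the blind forecast of 2.20 Å for C5-C1 at the transition state was 0.31 Å too short. On the forming bond: the forecast of 2.30 Å for C9-C5 was 0.06 Å too long, which counts as a hit. On the position of the saddle point: the blind forecast that the transition state would be central does not hold: the transition state is late.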